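Student: If I quote a barrier for this fragmentation, how far does the number move when the level of theory changes?

Tutor: Let us begin with the molecule itself, `C[CH2:2]/[C:4](=[CH:7]\[OH:9])[NH2:6]`. C4 carries three things: the amino nitrogen N6, the ethyl group through its methylene carbon C2, and the double bond to C7. C7 in turn bears the hydroxyl oxygen O9, and O9 holds the hydrogen H9. The whole change is `C[CH2:2]/[C:4](=[CH:7]\[OH:9])[NH2:6]>>[O:9]=[CH:7][C-:4]=[NH2+:6].C[CH3:2]`. Reading it bond by bond, O9-H9 breaks, C2-C4 breaks, and C2-H9 forms, so the ethyl group departs as ethane, `C[CH3:2]`, taking the hydroxyl hydrogen with it. In the fragment that remains, `[NH2+:6]=[C-:4][CH:7]=[O:9]`, C7-O9 rises to a double bond, C4-C7 drops to a single bond, and C4-N6 rises to a double bond, with a formal negative charge drawn on C4 and a formal positive charge on N6. At the saddle point the reacting atoms H9, C2, C4, C7 and O9 form a ring of five atoms.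

The saddle point and the minima on both sides of it were optimised at B3LYP-D3(BJ)/def2-SVP in the gas phase; the other levels are single points on those geometries. Two questions are open. How high is the climb at the geometry's own level? And what happens to it, and to the reaction energy, at each other level?

A word on conventions comes next: unless something else is named, an energy here is an electronic energy at B3LYP-D3(BJ)/def2-SVP in the gas phase, and a barrier is counted from the minimum at the reactant end of the path. For the climb, the calculation gives a barrier of 67.7 kcal/mol in electronic energy above the minimum at the reactant end of the path at B3LYP-D3(BJ)/def2-SVP in the gas phase. Between the two ends it gives a reaction energy of 36.9 kcal/mol in electronic energy between the minima at the two ends of the path at B3LYP-D3(BJ)/def2-SVP in the gas phase.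

Now take the level with the same basis set. There the calculation gives a barrier of 67.9 kcal/mol in electronic energy above the minimum at the reactant end of the path at B3LYP/def2-SVP//B3LYP-D3(BJ)/def2-SVP in the gas phase. As for the shift, going from B3LYP-D3(BJ)/def2-SVP to B3LYP/def2-SVP//B3LYP-D3(BJ)/def2-SVP, in electronic energy in the gas phase, moves the barrier, counted from the minimum at the reactant end of the path, by 0.2 kcal/mol, which counts as about the same. For the two ends of the path the result is a reaction energy of 34.8 kcal/mol in electronic energy between the minima at the two ends of the path at B3LYP/def2-SVP//B3LYP-D3(BJ)/def2-SVP in the gas phase.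

The remaining level comes next, and for it the calculation gives a barrier of 73.8 kcal/mol in electronic energy above the minimum at the reactant end of the path at ωB97M-V/def2-TZVP//B3LYP-D3(BJ)/def2-SVP in the gas phase. Its result for the two ends is a reaction energy of 39.2 kcal/mol in electronic energy between the minima at the two ends of the path at ωB97M-V/def2-TZVP//B3LYP-D3(BJ)/def2-SVP in the gas phase. Against the geometry's own level, going from B3LYP-D3(BJ)/def2-SVP to ωB97M-V/def2-TZVP//B3LYP-D3(BJ)/def2-SVP, in electronic energy in the gas phase, raises the barrier, counted from the minimum at the reactant end of the path, by 6.2 kcal/mol.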